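Question: for the step `CO[c:2]1c(=O)o[cH:3][cH:4][cH:7]1.CO[C:5]#[C:6]C>>CO[C@:2]12C(=O)O[C@H:3]([CH:4]=[CH:7]1)[C:5](OC)=[C:6]2C`, where on its path does the saddle point lie, and where does that place this step among the steps of its class?

The bonds to be made are C2-C6 and C3-C5, and as drawn no bond breaks. As drawn, from left to right, this step is a Diels-Alder reaction of a 2-pyrone with an alkyne.

The pyrone is `CO[c:2]1[cH:7][cH:4][cH:3]oc1=O`, a ring of six atoms: five carbons and one oxygen. C2 carries a methoxy group and is bonded to the ring's carbonyl carbon on one side and to C7 on the other. C7 is bonded to C4, and C4 to C3. C3 is bonded to the ring oxygen. C3, C4 and C7 each carry one hydrogen. Written with localised double bonds, the ring has them at C2-C7 and C4-C3, with C7-C4 a single bond between them. The two carbons that take up new bonds in this partner are therefore C2 and C3: C2 bears the methoxy group and stands next to the carbonyl carbon, and C3 bears a hydrogen and stands next to the ring oxygen.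

The alkyne is `C[C:6]#[C:5]OC`, with its triple bond at C6-C5. C5 carries a methoxy group and C6 carries a methyl group, so neither alkyne carbon bears a hydrogen. As drawn, C2-C6 joins the methoxy-bearing ring carbon to the methyl-bearing alkyne carbon, and C3-C5 joins the ring carbon bearing a hydrogen to the methoxy-bearing alkyne carbon.

Within the pyrone, C2-C7 drops to a single bond, C4-C3 drops to a single bond, and C7-C4 rises to a double bond. In the alkyne, C6-C5 drops from a triple to a double bond.

The product is `CO[C:5]1=[C:6](C)[C@:2]2(OC)[CH:7]=[CH:4][C@H:3]1OC2=O`, a bicyclic lactone in which C2 and C3 are the bridgeheads. Three bridges of two atoms each link them: C7 and C4, with their double bond; C6 and C5, with theirs, still bearing the methyl and methoxy groups; and the carbonyl carbon with the ring oxygen, which stay in place. C2 now has four bonds to heavy atoms: to the methoxy oxygen, the carbonyl carbon, C7 and C6. C3 keeps its hydrogen and the ring oxygen and is bonded to C4 and C5.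

A bond's progress is the share made of its change in Wiberg bond order from end to end of the path; the energies, electronic, in the gas phase, at B3LYP-D3(BJ)/def2-SVP, count from the complex of the two partners. The barrier comes to 24.2 kcal/mol, the reaction energy to -30.1 kcal/mol. The saddle point in numbers: C2-C6 2.68 Å (bond order 0.16) and C3-C5 1.98 Å (bond order 0.42). The 234 steps of its class, computed alike, have a median of 33% for how far the two forming bonds have come at the saddle point, and eight of ten lie between 31% and 35%; here it is 31% on the mean: this step lies at the lower edge of that span, within a point of its end. Cut in two at their median reaction energy, -32.0 kcal/mol, these steps part so: the more downhill half has its saddle points at a median of 32%, the other half at 34%: in this class the bonds have come less far at the saddle points of the more downhill steps; this step is of the less downhill half. From class to class: of the 159 classes computed alike, the third whose median reaction energies are the most downhill (-108.0 kcal/mol to -34.6 kcal/mol) has its classes' saddle points at a median of 26%, the middle third 39%, the third at the uphill end (-9.5 kcal/mol to +38.3 kcal/mol) 51%; this step's class, at -32.0 kcal/mol, is of the middle third; for related steps textbooks know this direction, the more downhill the earlier the saddle point, as the Hammond postulate. Eight of ten or more of the steps of this step's class keep within 2 points of its median; allow for as much on a next step of the class; less far the more downhill that next step is.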